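What did the forecaster have to go on? Only the drawn structures, the list of bonds that change, and the method to be used; no energy, no length, no bond order. The reactant is `C1CC1/[CH:9]=[CH:7]\[O:6][CH2:5][CH:4]=[CH2:1]`, the product `C1CC1[C@@H:9]([CH2:1][CH:4]=[CH2:5])[CH:7]=[O:6]`. Anyone can read the essentials from these two drawings. O6 links an allyl group to a vinyl group, and a cyclopropyl ring sits on C9. On the way to the aldehyde, C9-C1 forms and O6-C5 breaks. C7-O6 rises to a double bond and C5-C4 rises to a double bond. C9-C7 drops to a single bond, and C4-C1 drops to a single bond. The atoms O6, C7, C9, C1, C4 and C5 are the ones that take part.

How would one get from there to a barrier? The forecaster reasoned that the cyclopropyl group on C9 could support the partial radical or cationic character arising there while the new bond is still incomplete. It expected this to bring the barrier somewhat under that of the unsubstituted parent. The forecaster argued that the cis geometry of the vinyl ether would put the group in a pseudo-axial place in a chair, and it expected that cost to cancel part of the gain. For the geometry, the forecaster pictured the breaking carbon-oxygen bond as moderately stretched, and it expected the forming carbon-carbon bond to be still long. The forecaster thought that the substituent might lengthen the forming bond marginally. The forecaster assumed that both bond orders would lie near the midpoint, so it guessed a central transition state.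

Now to what has to be known, one item at a time. Is there a proper saddle point at all, and what does it look like? The optimised structure has the reacting atoms in a ring of six atoms, a chair, with a single imaginary frequency of 402i cm-1. How far apart are the two carbon ends there? The calculation finds C9-C1 at 2.42 Å at the transition state. The forecast of 2.26 Å for C9-C1 was 0.16 Å too short. And the bond that is given up? It starts from O6-C5 at 1.42 Å at the reactant end of the path, and the saddle point shows O6-C5 at 1.96 Å at the transition state. On that distance, the forecast of 1.95 Å for O6-C5 was 0.01 Å too short, which counts as a hit.

How high is the climb? A convention is needed for that: what follows is electronic energy at B3LYP-D3(BJ)/def2-TZVP on geometries from B3LYP-D3(BJ)/def2-SVP in the gas phase wherever nothing else is named, with each barrier counted from the reactant at its lowest located minimum. The saddle point stands at a barrier of 24.8 kcal/mol in electronic energy above the reactant at its lowest located minimum at B3LYP-D3(BJ)/def2-TZVP//B3LYP-D3(BJ)/def2-SVP in the gas phase. The blind forecast of 27.0 kcal/mol for the barrier in electronic energy above the reactant at its lowest located minimum at B3LYP-D3(BJ)/def2-TZVP//B3LYP-D3(BJ)/def2-SVP in the gas phase was 2.2 kcal/mol too high. The product side is reached with a reaction energy in electronic energy between the separate, relaxed molecules of the two sides at B3LYP-D3(BJ)/def2-TZVP//B3LYP-D3(BJ)/def2-SVP in the gas phase that comes to -15.0 kcal/mol.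

Lengths alone do not say how far each bond has come, and a measure must be named for that: the charges are IAO charges and the bond orders are of Wiberg's kind, in the IAO basis, at B3LYP-D3(BJ)/def2-SVP. By this measure the structure has a bond order of 0.28 for C9-C1 at the transition state and a bond order of 0.41 for O6-C5. Set against the whole change of each bond, C9-C1 stands at 29% of its change in bond order, and O6-C5 stands at 57% of its change in bond order. C9-C1 thus falls short of the midpoint, near which the forecaster had expected both bond orders to lie. For the pair, the two forming and breaking bonds have made 43% of their change in bond order on average. Where on the path does that place the saddle point? The blind forecast that the transition state would be central holds: the transition state is central.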